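`C[Si](C)(C)[N:4]=[N+:5]=[N-:1].C/[CH:8]=[CH:2]/C=O>>C[Si](C)(C)[N:4]1[N:5]=[N:1][C@H:2](C=O)[C@H:8]1C`

`CC(C)(C)[N:4]=[N+:5]=[N-:1].C/[CH:8]=[CH:2]/C=O>>CC(C)(C)[N:4]1[N:5]=[N:1][C@H:2](C=O)[C@H:8]1C`

The pair shown is made of two reactions of a single class: from left to right as drawn, a 1,3-dipolar cycloaddition of an azide to an alkene each time.

The alkene is the same in the trimethylsilyl member and the tert-butyl member: `C/[CH:8]=[CH:2]/C=O`, with a methyl group on C8 and an aldehyde group on C2. On the left-hand side of the trimethylsilyl member, it stands beside trimethylsilyl azide, `C[Si](C)(C)[N:4]=[N+:5]=[N-:1]`. On the left-hand side of the tert-butyl member, it stands beside tert-butyl azide, `CC(C)(C)[N:4]=[N+:5]=[N-:1]`. Each azide is a chain of three nitrogens, with N5 between N4 and N1, a formal plus charge on N5 and a formal minus charge on N1. The right-hand side of each member holds a single molecule, `C[C@@H:8]1[C@@H:2](C=O)[N:1]=[N:5][N:4]1[Si](C)(C)C` for the trimethylsilyl member and `C[C@@H:8]1[C@@H:2](C=O)[N:1]=[N:5][N:4]1C(C)(C)C` for the tert-butyl member. Its five-membered ring is made up of N4, N5, N1, C2 and C8. The right-hand side has two new bonds, N4-C8 and N1-C2. C8-C2 drops to a single bond, N4-N5 drops to a single bond, and both formal charges are gone. The one group changed is the substituent on N4, trimethylsilyl in one member and tert-butyl in the other. It sits directly on an atom whose bonds change, on both sides of the arrow: on the end nitrogen of the azide at the left, and on the ring nitrogen bonded to C8 at the right.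

The same structures, those optimised at B3LYP-D3(BJ)/def2-SVP, are used at both levels; the four reaction energies are electronic energies, computed for the gas phase; reaction energies are ranked with their signs, the more negative being the lower, and not ranked at 1.0 kcal/mol or less apart; either member's reaction energy is a difference between the separate, relaxed molecules of the two sides: right-hand side less left-hand side.

The reaction energies at B3LYP/def2-SVP are -8.5 kcal/mol (the trimethylsilyl member) and -12.5 kcal/mol (the tert-butyl member): a difference of 4.0 kcal/mol, and the tert-butyl member lies lower.

The trimethylsilyl member's reaction energy at B3LYP-D3(BJ)/def2-SVP amounts to -17.3 kcal/mol, the tert-butyl member's to -21.3 kcal/mol: a difference of 4.0 kcal/mol, and the tert-butyl member lies lower.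

Subtracting the trimethylsilyl member's reaction energy from the tert-butyl member's gives the energy of a formal exchange: the tert-butyl member's reaction forwards, the trimethylsilyl member's backwards.

From B3LYP/def2-SVP to B3LYP-D3(BJ)/def2-SVP, -8.8 kcal/mol is the shift of the trimethylsilyl member's reaction energy and -8.8 kcal/mol that of the tert-butyl member's; the difference is -4.0 kcal/mol both times: unchanged to the tenth.

The count for this class covers 490 pairs built from 505 reactions: a pair's difference changes by a median of 0.7 kcal/mol, against 7.2 kcal/mol for a reaction energy alone, both as sizes; in eight pairs out of ten the change is 1.2 kcal/mol or less; 353 pairs can be ranked at B3LYP/def2-SVP, and at B3LYP-D3(BJ)/def2-SVP the ranking is unchanged in 310, reversed in none and lost, as too close, in 43; this pair is part of that count.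

For a pair of the class that was not counted, carry the difference at B3LYP/def2-SVP over unchanged; eight times out of ten the difference at B3LYP-D3(BJ)/def2-SVP lies within 1.2 kcal/mol of that; the lower member stays the lower in 310 of 353 pairs that can be ranked; one reaction energy alone shifts by 7.2 kcal/mol in the median, at least double the 0.7 kcal/mol of a difference; whether either level is right in itself, these counts do not say.

In this pair the difference is the same to the tenth at both settings, within the rule's 1.2 kcal/mol; and the tert-butyl member keeps the lower reaction energy from B3LYP/def2-SVP to B3LYP-D3(BJ)/def2-SVP.

How often such an estimate holds was counted on some computed cases of the class; for further cases it may hold less often.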